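In `CC[CH:6]=[C:9]=O.O=[C:7]=[CH:2]Br>>CC[C@H:6]1[C:9](=O)[C@H:2](Br)[C:7]1=O`, an ethyl group sits on C6 and a bromine atom sits on C2, and each of these two carbons also carries one hydrogen. As drawn, from left to right, this step is a [2+2] cycloaddition of two ketenes to a cyclobutane-1,3-dione.

The left-hand molecule, `CC[CH:6]=[C:9]=O`, is ethylketene. C6 is doubly bonded to C9, and C9 is doubly bonded to its oxygen, so C9 carries neither a hydrogen nor a carbon group of its own. The right-hand molecule, `O=[C:7]=[CH:2]Br`, is bromoketene and is built the same way: C2 is doubly bonded to C7, and C7 is doubly bonded to its oxygen. Each molecule therefore brings one carbon with a substituent and one carbonyl carbon.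

The new connections cross between the two molecules, with the substituted carbon of each joining the carbonyl carbon of the other. C6-C7 forms, linking the ethyl-bearing carbon of ethylketene to the carbonyl carbon of bromoketene. C9-C2 forms, linking the carbonyl carbon of ethylketene to the bromine-bearing carbon of bromoketene. In the same step, C6-C9 drops to a single bond and C2-C7 drops to a single bond. Both oxygen atoms keep their double bonds to carbon.

The product, `CC[C@H:6]1[C:9](=O)[C@H:2](Br)[C:7]1=O`, has a new four-membered ring running through C6, C7, C2 and C9. C7 and C9 are now ketone carbons, separated by C6 on one side and C2 on the other. C6 bears the ethyl group and a hydrogen, C2 bears the bromine and a hydrogen, and each is drawn with a defined configuration.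

On geometries from B3LYP-D3(BJ)/def2-SVP throughout: electronic energies in the gas phase, with barriers from the separated molecules. This step's barrier reads 8.3 kcal/mol at B3LYP-D3(BJ)/def2-SVP and 12.0 kcal/mol at ωB97M-V/def2-TZVP, a move by +3.7 kcal/mol. The 99 steps of its class computed alike show +4.6 kcal/mol in the median for that change, eight of ten between +3.6 kcal/mol and +5.9 kcal/mol: this step lies inside that span. Add the class's median to a barrier at B3LYP-D3(BJ)/def2-SVP: in eight of ten or more of these steps the sum lay within 1.3 kcal/mol of the barrier at ωB97M-V/def2-TZVP; on a next step of the class allow for as much. This step's own sum, 12.9 kcal/mol, misses its barrier at ωB97M-V/def2-TZVP by 0.9 kcal/mol: within the allowance.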